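How high is the barrier for this step, and how much does that number depend on the level of theory?

Let's begin with the structures. In `CS[c:7]1o[cH:4][cH:5][cH:3]1`, C7 carries the sulfur of a methylthio group and sits next to the ring oxygen. C4, on the other side of that oxygen, carries only hydrogen. In `c1cc(C[CH:9]=[O:6])co1`, C9 is the aldehyde carbon, double-bonded to O6, and a methylene group links it to a furan ring. The step as drawn is `CS[c:7]1o[cH:4][cH:5][cH:3]1.c1cc(C[CH:9]=[O:6])co1>>CS[C@:7]12O[C@H:4]([CH:5]=[CH:3]1)[O:6][C@H:9]2Cc1ccoc1`.

As drawn, from left to right, this step is a hetero-Diels-Alder reaction of a diene with a heterodienophile.

Two bonds form, C7-C9 and C4-O6. C3-C5 rises to a double bond, while C7-C3, C5-C4 and C9-O6 each drop to a single bond. The transition state is exo, and its reacting atoms form a ring of six atoms.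

The saddle point and the minima on both sides were optimised at B3LYP-D3(BJ)/def2-SVP. Each other level here is a single point on those geometries. How high is the barrier at the geometry's own level? What do the two single points give for the same saddle point? And how far does each lie from the geometry's own level?

Here the level is B3LYP-D3(BJ)/def2-SVP in the gas phase, energies are told in electronic energy and a barrier is measured from the separated molecules, save where something else is named. For these structures, the calculation gives a barrier of 25.6 kcal/mol above the separated molecules, in electronic energy at B3LYP-D3(BJ)/def2-SVP in the gas phase. One single point returns a barrier of 33.8 kcal/mol above the separated molecules, in electronic energy at B3LYP/6-31G(d)//B3LYP-D3(BJ)/def2-SVP in the gas phase. The other brings a barrier of 31.8 kcal/mol above the separated molecules, in electronic energy at ωB97X-D/def2-TZVP//B3LYP-D3(BJ)/def2-SVP in the gas phase.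

Now the two ends of the step, reactants and product. The level of the geometry has a 3.8 kcal/mol reaction energy between the separate, relaxed molecules of the two sides, in electronic energy at B3LYP-D3(BJ)/def2-SVP in the gas phase. One single point supplies a 13.7 kcal/mol reaction energy between the separate, relaxed molecules of the two sides, in electronic energy at B3LYP/6-31G(d)//B3LYP-D3(BJ)/def2-SVP in the gas phase. The other supplies a 6.2 kcal/mol reaction energy between the separate, relaxed molecules of the two sides, in electronic energy at ωB97X-D/def2-TZVP//B3LYP-D3(BJ)/def2-SVP in the gas phase.

Finally, set each single point against the level of the geometry. From B3LYP-D3(BJ)/def2-SVP to B3LYP/6-31G(d)//B3LYP-D3(BJ)/def2-SVP the barrier, counted from the separated molecules, rises by 8.2 kcal/mol; both barriers are in electronic energy in the gas phase. For the remaining level, from B3LYP-D3(BJ)/def2-SVP to ωB97X-D/def2-TZVP//B3LYP-D3(BJ)/def2-SVP the barrier, counted from the separated molecules, rises by 6.2 kcal/mol; both barriers are in electronic energy in the gas phase.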